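The bonds at stake carry their atom labels in the drawn reaction `CC(=O)OC[Se:1]C.C1CC1[C:6](=[O:4])[O:3][OH:5]>>CC(=O)OC[Se@:1](C)=[O:5].C1CC1[C:6]([OH:4])=[O:3]`: Se1-O5 and H5-O4 form, while O5-H5 and O5-O3 break. As drawn, from left to right, this step is an oxidation of a selenide to the selenoxide by a peracid. Read from the structures, O5 leaves the peroxy group of the peracid and ends on selenium, and H5 passes from O5 to O4, the oxygen drawn double to C6 in `[O:4]=[C:6]([O:3][OH:5])C1CC1`. In the drawn acid, O3-C6 rises to a double bond and C6-O4 drops to a single bond. The cyclopropane ring and the ester group are drawn alike on both sides.

How high is the saddle point of this change, and what does a quoted height refer to? The setting, unless another is named: electronic energy, ωB97M-V/def2-TZVP//B3LYP-D3(BJ)/def2-SVP, the gas phase, with a barrier measured from the separated molecules. In this convention the calculation finds a 13.7 kcal/mol barrier at ωB97M-V/def2-TZVP//B3LYP-D3(BJ)/def2-SVP in the gas phase, in electronic energy, above the separated molecules.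

The bare electronic energy is only the first kind of energy on the way. With zero-point energy the step has a 13.6 kcal/mol barrier at ωB97M-V/def2-TZVP//B3LYP-D3(BJ)/def2-SVP in the gas phase, in electronic energy with zero-point energy, above the separated molecules. The enthalpy count comes to a 13.6 kcal/mol barrier at ωB97M-V/def2-TZVP//B3LYP-D3(BJ)/def2-SVP in the gas phase, in enthalpy, above the separated molecules. The next kind is free energy, which stands at a 26.0 kcal/mol barrier at ωB97M-V/def2-TZVP//B3LYP-D3(BJ)/def2-SVP in the gas phase, in free energy (harmonic, 1 atm), above the separated molecules. The size of this shift appears at the geometry level as well: the barrier, counted from the separated molecules, rises by 12.3 kcal/mol when free energy (harmonic, 1 atm) takes the place of electronic energy at B3LYP-D3(BJ)/def2-SVP in the gas phase. Treating the low modes after Grimme gives a 27.2 kcal/mol barrier at ωB97M-V/def2-TZVP//B3LYP-D3(BJ)/def2-SVP in the gas phase, in free energy (low modes after Grimme, 1 atm), above the separated molecules.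

What remains is the reference state. The standard state of a free energy for dissolved molecules is the reference concentration at which each species is taken to be present. The harmonic count on the molar reference gives a 24.2 kcal/mol barrier at ωB97M-V/def2-TZVP//B3LYP-D3(BJ)/def2-SVP in the gas phase, in free energy (harmonic, 1 M), above the separated molecules. With low modes after Grimme, the same reference gives a 25.3 kcal/mol barrier at ωB97M-V/def2-TZVP//B3LYP-D3(BJ)/def2-SVP in the gas phase, in free energy (low modes after Grimme, 1 M), above the separated molecules.

From where is the climb counted? The saddle point also has an 18.3 kcal/mol barrier at ωB97M-V/def2-TZVP//B3LYP-D3(BJ)/def2-SVP in the gas phase, in electronic energy, above the complex of the two partners. The free-energy count from the same complex gives an 18.2 kcal/mol barrier at ωB97M-V/def2-TZVP//B3LYP-D3(BJ)/def2-SVP in the gas phase, in free energy (low modes after Grimme, 1 M), above the complex of the two partners. How far apart do the two zeros lie? Counted from the complex of the two partners the barrier in electronic energy at B3LYP-D3(BJ)/def2-SVP in the gas phase is 8.0 kcal/mol higher than counted from the separated molecules. Keep basis-set superposition in mind: with a double-zeta basis, partners that sit close use each other's basis functions, so the complex and the saddle point both come out a few kcal/mol too low relative to the separated molecules.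

The path ends with a reaction energy of -41.5 kcal/mol at ωB97M-V/def2-TZVP//B3LYP-D3(BJ)/def2-SVP in the gas phase, in electronic energy, between the minima at the two ends of the path. The same path also shows a reaction energy of -40.2 kcal/mol at B3LYP-D3(BJ)/def2-SVP in the gas phase, in electronic energy, between the minima at the two ends of the path.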